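Problem. The step to be judged is `[H]/N=[C:3](/[N@H+:9](C)[CH2:7]O)[NH-:8]>>[H]/N=[C:3](/[NH:9]C)[NH:8][CH2:7]O`, in which the hydroxymethyl carbon C7 changes its place between two nitrogens that both sit on C3. How high is the barrier, and where between the two sides does the transition state lie? On the convention for the answer: energies are given in electronic energy at B3LYP-D3/TZVP in the gas phase, unless something else is named, and a barrier is counted from the reactant as the data set optimised it on its own. The RGD1 data set gives the energies, at B3LYP-D3/TZVP; ours, on the set's geometries, are the bond orders and charges, at B3LYP-D3(BJ)/def2-SVP; the set assigned the saddle point to this reaction with a trained classifier, and it reports no path followed from it at a DFT level. The data set lists this step in the opposite direction: the side told here as the reactant is the one that it lists as the product, and the barrier told here is counted from the data set's own energies of the saddle point and of that side.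

Solution. Begin with the drawn structures. In the reactant `[H]/N=[C:3](\[NH-:8])[N@H+:9](C)[CH2:7]O`, N9 carries four substituents and a formal positive charge: a hydrogen, a methyl group, C3 and the hydroxymethyl carbon C7. N8 is also bonded to C3 and carries a formal negative charge. In the product `[H]/N=[C:3](/[NH:9]C)[NH:8][CH2:7]O` no formal charges remain, N9 keeps its hydrogen and its methyl group, and C7 stands on N8. Two bonds must therefore change as drawn. C7-N9 breaks. C7-N8 forms. N8 and N9 are both bonded to C3, so the reacting atoms C7, N9, C3 and N8 close a ring of four atoms at the transition state.

What would a solver say from these drawings alone? The forecaster reasoned that a charge-separated reactant with nothing around it to steady the charges should lie high in energy. It reasoned that the neutral product should lie much lower, so that cancelling the charges would pay for a large part of the cost of a substitution within a four-membered ring. The forecaster thought that the oxygen on C7 could feed electron density into that carbon as the old bond stretches. The forecaster judged the ammonium-type N9 a good leaving group and the anionic N8 a strong nucleophile kept close by the frame. From all this a moderate barrier was expected. The forecaster inferred that so much release of energy should put the transition state near the reactant, and it expected the breaking bond to be only somewhat stretched and the forming bond to be still the longer of the two.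

Now the energies. For the balance between the two sides the calculation gives a reaction energy in electronic energy at B3LYP-D3/TZVP in the gas phase (between the molecules of the two sides, each as the data set optimised it on its own) that comes to -27.7 kcal/mol. For the climb it gives a barrier in electronic energy at B3LYP-D3/TZVP in the gas phase (above the reactant as the data set optimised it on its own) that comes to 53.0 kcal/mol. On the height of the barrier: the blind forecast of 20.0 kcal/mol for the barrier in electronic energy at B3LYP-D3/TZVP in the gas phase (above the reactant as the data set optimised it on its own) lies 33.0 kcal/mol under the calculated value. For the way back the calculation gives an 80.6 kcal/mol reverse barrier in electronic energy at B3LYP-D3/TZVP in the gas phase (above the product as the data set optimised it on its own).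

Next the geometry at the four-membered ring. The calculated saddle point shows C7-N9 at 2.31 Å and C7-N8 at 2.45 Å at the transition state. On the breaking bond: the forecast of 2.00 Å for C7-N9 is 0.31 Å shorter than the calculated value. On the forming bond: the forecast of 2.20 Å for C7-N8 is 0.25 Å shorter than the calculated value.

How far has each bond changed at that one picture? A word on the measures used: charges are IAO charges and bond orders are Wiberg bond orders in the IAO basis, at B3LYP-D3(BJ)/def2-SVP on the data set's geometries. The calculation gives a C7-N9 bond order of 0.26 at the transition state and a C7-N8 bond order of 0.26. On how far each has come: C7-N9 stands at 72% of its change in bond order, and C7-N8 stands at 24% of its change in bond order. On the two compared: at the transition state, C7-N8 is less advanced than C7-N9. The carbon between the two nitrogens carries a charge of 0.09 e on C7 at the transition state, while N8 shows a charge of -0.66 e on N8.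

The last question is the position of the transition state. On the average of the two bonds, on average the two forming and breaking bonds stand at 48% of their change in bond order, and the saddle point is central.

Answer: a barrier of 53.0 kcal/mol in electronic energy at B3LYP-D3/TZVP in the gas phase (above the reactant as the data set optimised it on its own); a central transition state.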